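`C=[CH:3][N:2](C)[C:6](C)=[O:8]`

The bonds that change in this step lie in a ring of four atoms: N2, C3, O8 and C6. In the reactant `C=[CH:3][N:2](C)[C:6](C)=[O:8]` the vinyl carbon C3 is bonded to N2, and C6 carries the carbonyl oxygen O8. In the product `C=[CH:3][O:8]/[C:6](C)=[N:2]/C` the vinyl group sits on oxygen. C3-O8 forms and N2-C3 breaks, while N2-C6 rises to a double bond and C6-O8 drops to a single bond. The whole step reads `C=[CH:3][N:2](C)[C:6](C)=[O:8]>>C=[CH:3][O:8]/[C:6](C)=[N:2]/C`.

The second member, `C=[CH:3][N:2](C)[C:6](O)=[O:8]>>C=[CH:3][O:8]/[C:6](O)=[N:2]/C`, differs in one group. The methyl group on C6 is replaced by a hydroxy group. C6 is a ring atom, and it is bonded to both N2 and O8, the two atoms between which C3 changes partner. C6 itself is an atom of neither the forming bond nor the breaking bond. What does this exchange do to the height of the barrier? How far has each of the two bonds to C3 changed at the saddle point, and does the exchange alter that? Where does each product stand in energy?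

A word on conventions comes before any energy: the level is B3LYP-D3/TZVP in the gas phase and the energies are given in electronic energy, unless something else is named; a barrier is counted from the reactant as the data set optimised it on its own. The energies are the RGD1 data set's own, at B3LYP-D3/TZVP; the set assigned each saddle point to its reaction with a trained classifier and reports no path followed from any of them at a DFT level; bond orders and charges are ours, at B3LYP-D3(BJ)/def2-SVP on the data set's geometries. For the barrier, the calculation gives that going from the methyl member to the hydroxy member raises the barrier in electronic energy at B3LYP-D3/TZVP in the gas phase (above the reactant as the data set optimised it on its own) by 8.7 kcal/mol, from 64.4 kcal/mol to 73.1 kcal/mol.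

The saddle points are described by bond orders; by bond order is meant the Wiberg bond order in the IAO basis, at B3LYP-D3(BJ)/def2-SVP on the data set's geometries. O8 and N2 are both neighbours of the altered C6. The questions about C3-O8 and N2-C3 are taken as a pair. According to the calculation, at the transition state of the methyl member, C3-O8 and N2-C3 are about equally far along. Set side by side, the two members are about the same in the mean share of their change in bond order that the two forming and breaking bonds have made, the share of its change in bond order that C3-O8 has made and the share of its change in bond order that N2-C3 has made, all at the transition state. On the evenness of the four changes, the calculation gives a synchronicity of 1.00 at the transition state of the methyl member and a synchronicity of 0.95 at the transition state of the hydroxy member. As to the position of the saddle point between the two sides, the transition state is central in both members.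

What remains is the energy of the product side, where the calculation finds that the reaction energy in electronic energy at B3LYP-D3/TZVP in the gas phase (between the molecules of the two sides, each as the data set optimised it on its own) for the methyl member, 22.2 kcal/mol, is lower than that for the hydroxy member, 29.2 kcal/mol.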